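Which groups sit on the reacting atoms? The molecule `Cl[C:8]#[N+:7][N-:4]c1ccccc1` carries chlorine on C8 and a phenyl group on N4, with N7 between them. Its partner `[CH:6]#[C:1]c1cccc(F)c1` is a terminal alkyne: C1 bears a 3-fluorophenyl group and C6 bears hydrogen. The whole reaction is drawn as `Cl[C:8]#[N+:7][N-:4]c1ccccc1.Fc1cccc([C:1]#[CH:6])c1>>Fc1cccc(-[c:1]2[c:8](Cl)[n:7][n:4](-c3ccccc3)[cH:6]2)c1`. Two bonds form, C8-C1 and N4-C6, and a ring of five atoms closes. C1-C6 and C8-N7, both drawn triple on the left, become ring bonds.

The second reaction is `Cl[C:8]#[N+:7][N-:4]c1ccccc1.COC(OC)[C:1]#[CH:6]>>COC(OC)[c:1]1[c:8](Cl)[n:7][n:4](-c2ccccc2)[cH:6]1`. Its alkyne has a dimethoxymethyl group on C1 in place of the 3-fluorophenyl group. The group that changes therefore stands directly on an atom of the new bond C8-C1, and nothing on the other partner differs.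

What should that change do to the barrier? The forecaster reasoned that any difference would have to come from the group on C1. It argued that the flat 3-fluorophenyl ring would conjugate with the triple bond and would delocalize the electron density emerging at C1. The meta fluorine was thought to add an inductive pull. The forecaster judged that the dimethoxymethyl group would withdraw electrons only through its two oxygens and could not conjugate with the alkyne. The forecaster expected its tetrahedral carbon to have to be accommodated beside the chlorine on C8. The forecaster concluded that the 3-fluorophenyl member would have the lower barrier, and it guessed a size for the gap.

Barriers are counted from the separated molecules; unless something else is named they are given in electronic energy, in the gas phase, at ωB97M-V/def2-TZVP//B3LYP-D3(BJ)/def2-SVP. On the order of the two barriers, the blind forecast that the 3-fluorophenyl member would have the lower barrier does not hold: the barrier in electronic energy above the separated molecules at ωB97M-V/def2-TZVP//B3LYP-D3(BJ)/def2-SVP in the gas phase for the 3-fluorophenyl member, 5.3 kcal/mol, is higher than that for the dimethoxymethyl member, 3.6 kcal/mol. The blind forecast of 1.5 kcal/mol for the gap by which the 3-fluorophenyl member would lie below the other, both barriers taken in electronic energy above the separated molecules at ωB97M-V/def2-TZVP//B3LYP-D3(BJ)/def2-SVP in the gas phase, came out 3.2 kcal/mol too large. In the calculation, the barrier in electronic energy above the separated molecules at ωB97M-V/def2-TZVP//B3LYP-D3(BJ)/def2-SVP in the gas phase of the 3-fluorophenyl member lies 1.7 kcal/mol above that of the dimethoxymethyl member.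

Where do the two new bonds stand at each transition state? Bond orders are Wiberg bond orders in the IAO basis and charges are IAO charges, at B3LYP-D3(BJ)/def2-SVP. C8-C1 is the bond that touches the changed group, and N4-C6 ends on C6, the neighbour of C1. For each member the two can be set against each other: C8-C1 and N4-C6 are about equally far along at the transition state of the 3-fluorophenyl member, and at the transition state of the dimethoxymethyl member, C8-C1 and N4-C6 are about equally far along.

How far along the path does each saddle point lie? The optimised structures answer for both at once: the transition state is early in both members.

And between the members, at the reacting atoms? Bonds and charges can be compared one by one, and the two members are about the same in the share of its change in bond order that C8-C1 has made, the share of its change in bond order that N4-C6 has made, the charge on C8, the charge on N4, the charge on C1 and the charge on C6, all at the transition state.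

Where does the step end? Each path closes the ring, and the reaction energy in electronic energy between the separate, relaxed molecules of the two sides at ωB97M-V/def2-TZVP//B3LYP-D3(BJ)/def2-SVP in the gas phase for the 3-fluorophenyl member, -116.2 kcal/mol, is higher than that for the dimethoxymethyl member, -119.0 kcal/mol.

One question remains: how do the two barriers compare at the level of the geometries themselves? The barrier in electronic energy above the separated molecules at B3LYP-D3(BJ)/def2-SVP in the gas phase for the 3-fluorophenyl member, 1.7 kcal/mol, is higher than that for the dimethoxymethyl member, -0.6 kcal/mol.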